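Look first at what the forecaster could see, and what it could not. It had the two structures, the bonds that change, the level and the medium; it had no number of the calculation. You start from the same place.

Here is the reaction as drawn: `[N-:6]=[N+:1]=[O:9].CC(C)O[CH:7]=[C:5](C)C>>CC(C)O[C@H:7]1[O:9][N:1]=[N:6][C:5]1(C)C`. The step drawn here, read from left to right, is a 1,3-dipolar cycloaddition of nitrous oxide to an alkene. Partner A is `[N-:6]=[N+:1]=[O:9]`, which bears N1, N6 and O9, and partner B is `C[C:5](C)=[CH:7]OC(C)C`, which bears C5 and C7.

What can you read off the drawing? Partner A is a chain of three atoms: N6, N1 and O9. Partner B has a carbon-carbon double bond between C7 and C5. C7 carries a hydrogen and the isopropoxy oxygen, and C5 carries two methyl groups. Which bonds must form? There are two. O9-C7 joins the oxygen end of the chain to the carbon that bears the isopropoxy group, and N6-C5 joins the nitrogen end to the carbon that bears the methyl groups. The product is a five-membered ring of O9, N1, N6, C5 and C7. In that ring O9-N1 and C7-C5 have each dropped to a single bond.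

How hard should the step be? The forecaster judged nitrous oxide to be a reluctant dipole. Bringing two molecules together into one rigid arrangement should add a further entropic cost to the free-energy climb. The isopropoxy group should ease that climb only somewhat.

And the shape of the transition state? The forecaster reasoned from polarity. Lone-pair density from the isopropoxy oxygen should pass through C7 onto C5 and make C5 the nucleophilic end. N6 was thought to be the electrophilic end of the dipole. N6-C5 should lead and O9-C7 should lag. Both new bonds would still be stretched at the transition state, with O9-C7 clearly the longer one. The forecaster reasoned that stretched bonds and charge transfer already under way would mean a central transition state.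

Now open the calculation and take the geometry. The path runs in one stage. The saddle point has an N6-C5 distance of 2.00 Å at the transition state. The forecast of 2.05 Å for N6-C5 turned out 0.05 Å too long, which counts as a hit. The other new bond stands at an O9-C7 distance of 2.23 Å. The forecast of 2.55 Å for O9-C7 turned out 0.32 Å too long. For scale, set beside these an N6-C5 distance of 1.49 Å at the product end of the path and an O9-C7 distance of 1.42 Å.

Here you need a definition: by bond order is meant the Wiberg bond order in the IAO basis, by charge the IAO charge, at B3LYP-D3(BJ)/def2-SVP. How far have the bonds come? The two new ones stand at an N6-C5 bond order of 0.43 at the transition state and an O9-C7 bond order of 0.24. And the bonds that give way? The calculation has an O9-N1 bond order of 1.36, a C7-C5 bond order of 1.37 and an N6-N1 bond order of 2.06. In terms of progress, N6-C5 has made 46% of its change in bond order, and O9-C7 has made 26% of its change in bond order. The two forming bonds have made 36% of their change in bond order on average. The blind forecast that the transition state would be central does not hold: the saddle point is early.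

Which frontier orbitals face each other across the narrower gap? The gap from the HOMO of partner A to the LUMO of partner B at B3LYP-D3(BJ)/def2-SVP, 10.4 eV, is larger than the gap from the HOMO of partner B to the LUMO of partner A at B3LYP-D3(BJ)/def2-SVP, 5.1 eV.

What does the saddle point cost? You need one convention for every energy from here on: unless the sentence names something else, read every energy as free energy (harmonic, 1 M) at B3LYP-D3(BJ)/def2-TZVP on geometries from B3LYP-D3(BJ)/def2-SVP in the gas phase and every barrier as measured from the separated molecules. Take the account of the two partners: the 36.2 kcal/mol of electronic energy to distort partner A, the 10.5 kcal/mol of electronic energy to distort partner B and the electronic interaction energy of -27.2 kcal/mol between them add up to the barrier of 19.5 kcal/mol in electronic energy above the separated molecules at B3LYP-D3(BJ)/def2-SVP in the gas phase.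

What of a continuum medium around the pair? Going from the gas phase to the SMD (solvation model based on density) continuum model of toluene at B3LYP-D3(BJ)/def2-SVP, in electronic energy, lowers the barrier, counted from the separated molecules, by 1.1 kcal/mol. Going from the gas phase to the SMD (solvation model based on density) continuum model of acetonitrile at B3LYP-D3(BJ)/def2-SVP, in electronic energy, lowers the barrier, counted from the separated molecules, by 2.1 kcal/mol.

Where does the step end? The two sides are separated by a reaction energy of 5.0 kcal/mol at B3LYP-D3(BJ)/def2-TZVP//B3LYP-D3(BJ)/def2-SVP in the gas phase, in free energy (harmonic, 1 M), between the separate, relaxed molecules of the two sides.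

Last comes the climb itself in free energy: one set of structures, the saddle point and the minima on both sides as optimised at B3LYP-D3(BJ)/def2-SVP, gives a barrier in free energy (harmonic, 1 M) above the separated molecules in the gas phase of 29.7 kcal/mol at B3LYP-D3(BJ)/def2-SVP, 30.7 kcal/mol at PBE0-D3(BJ)/def2-SVP, 35.7 kcal/mol at ωB97M-V/def2-TZVP, 34.5 kcal/mol at ωB97X-D/6-311+G(d,p) and 32.9 kcal/mol at B3LYP-D3(BJ)/def2-TZVP. The blind forecast of 35.0 kcal/mol for the barrier in free energy (harmonic, 1 M) above the separated molecules at B3LYP-D3(BJ)/def2-TZVP//B3LYP-D3(BJ)/def2-SVP in the gas phase turned out 2.1 kcal/mol too high. On the same geometries the more reliable ωB97M-V/def2-TZVP gives this step a reaction energy of -5.0 kcal/mol in free energy. In free energy the step is therefore downhill, not uphill.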